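`C/[C:8](C1CC1)=[S+:3]\[O-:6].FC(F)(F)[C:4]#[CH:5]>>C[C@@:8]1(C2CC2)[S:3][O:6][CH:5]=[C:4]1C(F)(F)F`

`C/[C:8](C1OCCO1)=[S+:3]\[O-:6].FC(F)(F)[C:4]#[CH:5]>>C[C@@:8]1(C2OCCO2)[S:3][O:6][CH:5]=[C:4]1C(F)(F)F`

One class holds both reactions shown: taken from left to right as drawn, either one is a 1,3-dipolar cycloaddition of a sulfine (a thiocarbonyl oxide) to an alkyne.

Same in both members: the alkyne on the left-hand side, with the trifluoromethyl group on C4 and hydrogen on C5, and the sulfine core, where C8 carries a methyl group and is double-bonded to S3, and S3, drawn with a positive charge, holds O6, drawn with a negative charge. The right-hand side of each is one molecule, with a ring of five atoms running C8, S3, O6, C5, C4 and back to C8. Two bonds form, C8-C4 and O6-C5, and these two close the ring. C8-S3 drops to a single bond. C4-C5 is triple on the left-hand side and double on the right-hand side. The formal charges on S3 and O6 are gone from the right-hand side. C8 has three neighbours on the left-hand side and four on the right-hand side: the methyl group, S3, C4 and the changed group.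

Now the one group that is changed. The cyclopropyl member has a three-membered carbon ring on C8. The 1,3-dioxolan-2-yl member has a five-membered ring with two oxygens there, joined through the carbon between those oxygens. On both sides of both reactions this group sits directly on C8, an atom whose bonds change.

A reaction energy is, for both members, the difference between the separate, relaxed molecules of the two sides, left-hand side subtracted from right-hand side; a difference of 1.0 kcal/mol or less is too close to call; above that, the lower reaction energy is the more negative or less positive one; the four reaction energies are electronic energies, computed for the gas phase; the same structures, those optimised at B3LYP-D3(BJ)/def2-SVP, are used at both levels.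

At B3LYP-D3(BJ)/def2-SVP, -68.9 kcal/mol is computed as the reaction energy of the cyclopropyl member, -73.1 kcal/mol as that of the 1,3-dioxolan-2-yl member; the two differ by 4.2 kcal/mol, with the 1,3-dioxolan-2-yl member the lower.

Taken at ωB97M-V/def2-TZVP, the reaction energy is -56.7 kcal/mol in the cyclopropyl member's case and -60.2 kcal/mol in the 1,3-dioxolan-2-yl member's; the 1,3-dioxolan-2-yl member's reaction energy is the lower of the two, by 3.5 kcal/mol.

The 1,3-dioxolan-2-yl member's reaction energy less the cyclopropyl member's equals the energy of an exchange on paper, in which the 1,3-dioxolan-2-yl member's reaction runs forwards and the cyclopropyl member's backwards.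

The cyclopropyl member's reaction energy shifts by +12.2 kcal/mol between B3LYP-D3(BJ)/def2-SVP and ωB97M-V/def2-TZVP; the 1,3-dioxolan-2-yl member's shifts by +12.9 kcal/mol; the difference was -4.2 kcal/mol and becomes -3.5 kcal/mol: a change of 0.7 kcal/mol.

The count for this class covers 566 pairs built from 461 reactions: by size, reaction energies shift by 11.6 kcal/mol in the median and differences change by 0.6 kcal/mol; eight in ten differences change by no more than 1.8 kcal/mol; for the 435 pairs that can be ranked at B3LYP-D3(BJ)/def2-SVP, the ranking at ωB97M-V/def2-TZVP is the same in 374, reversed in none and too close to call in 61; this pair was itself counted.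

Given a further pair from this class, carry the difference at B3LYP-D3(BJ)/def2-SVP over unchanged; eight times out of ten the difference at ωB97M-V/def2-TZVP lies within 1.8 kcal/mol of that; in 374 of the 435 ranked pairs the lower member stays the same; the 0.6 kcal/mol of a difference compares with 11.6 kcal/mol for a reaction energy on its own: at least double; the counts compare one setting with the other and give no verdict on either level.

The rule, applied to this pair, misses by 0.7 kcal/mol, within the 1.8 kcal/mol allowed; the 1,3-dioxolan-2-yl member stays the lower member, at B3LYP-D3(BJ)/def2-SVP and at ωB97M-V/def2-TZVP.

How often such an estimate holds was counted on some computed cases of the class; for further cases it may hold less often.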